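What can be read off the drawing before any number enters? Here is the reaction: `COC(=O)[C:7]1=[CH:2][CH:13]=[C:10](C)[CH2:1][CH2:6]1.[CH:4]#[CH:5]>>COC(=O)[c:7]1[cH:2][cH:13][c:10](C)[cH:1][cH:6]1.[CH2:4]=[CH2:5]`. The ring of `COC(=O)[C:7]1=[CH:2][CH:13]=[C:10](C)[CH2:1][CH2:6]1` has six atoms, and C1 and C6 are its two saturated carbons. H1 is bonded to C1, and H6 is bonded to C6. C1 is joined to C10, which bears the methyl group. C6 is joined to C7, which bears the ester group. In `[CH:4]#[CH:5]`, C4 and C5 are triply bonded to each other and each carries one hydrogen. The drawing requires that H1-C1 and C6-H6 break, and that H1-C4 and H6-C5 form.

The step drawn here, read from left to right, is a transfer of two hydrogens from a cyclohexadiene to an alkyne, drawn as one step.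

A sceptic asks two things at this point. How high is the barrier of this step, and what exactly does that number count? Any answer needs a convention: unless the sentence names something else, read every energy as electronic energy at ωB97M-V/def2-TZVP on geometries from B3LYP-D3(BJ)/def2-SVP in the gas phase and every barrier as measured from the separated molecules. On that footing, the saddle point has a barrier that comes to 32.9 kcal/mol above the separated molecules, in electronic energy at ωB97M-V/def2-TZVP//B3LYP-D3(BJ)/def2-SVP in the gas phase.

That figure is bare electronic energy, so what happens once zero-point energy enters? The calculation then arrives at a barrier that comes to 30.2 kcal/mol above the separated molecules, in electronic energy with zero-point energy at ωB97M-V/def2-TZVP//B3LYP-D3(BJ)/def2-SVP in the gas phase. The next question concerns enthalpy. Here the step has a barrier that comes to 29.4 kcal/mol above the separated molecules, in enthalpy at ωB97M-V/def2-TZVP//B3LYP-D3(BJ)/def2-SVP in the gas phase.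

And what of free energy, the kind so often quoted as the barrier? The harmonic treatment yields a barrier that comes to 40.1 kcal/mol above the separated molecules, in free energy (harmonic, 1 atm) at ωB97M-V/def2-TZVP//B3LYP-D3(BJ)/def2-SVP in the gas phase.

The harmonic treatment of soft vibrations is itself a choice, and it needs checking. The treatment of low modes after Grimme places the entropy of each vibration between that of a harmonic oscillator and that of a free rotor, closer to the rotor the softer the vibration, while zero-point energy and enthalpy stay harmonic. Applied to this step, it delivers a barrier that comes to 40.4 kcal/mol above the separated molecules, in free energy (low modes after Grimme, 1 atm) at ωB97M-V/def2-TZVP//B3LYP-D3(BJ)/def2-SVP in the gas phase.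

One choice remains open: the standard state. With harmonic vibrations, the molar standard state brings a barrier that comes to 38.2 kcal/mol above the separated molecules, in free energy (harmonic, 1 M) at ωB97M-V/def2-TZVP//B3LYP-D3(BJ)/def2-SVP in the gas phase. With low modes after Grimme, the same standard state brings a barrier that comes to 38.5 kcal/mol above the separated molecules, in free energy (low modes after Grimme, 1 M) at ωB97M-V/def2-TZVP//B3LYP-D3(BJ)/def2-SVP in the gas phase.

Where does the step lead once the saddle point is crossed?

The path has a reaction energy of -46.8 kcal/mol between the minima at the two ends of the path, in electronic energy at ωB97M-V/def2-TZVP//B3LYP-D3(BJ)/def2-SVP in the gas phase.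

It also has a reaction energy of -50.5 kcal/mol between the minima at the two ends of the path, in electronic energy at B3LYP-D3(BJ)/def2-SVP in the gas phase.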